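What could the forecaster see, and what was kept from it? It had the two reactants, `C=[C:3]=[N:2]C(C)(C)O` and `O=[CH:4]O`, the product `C=[C:3]([NH:2]C(C)(C)O)[C:4](=O)O`, and the list of bonds that change. It had no geometry and no energy of the saddle point.

What can anyone read off the drawings? C4-C3 forms and N2-H4 forms, while C4-H4 breaks. N2-C3 drops to a single bond. The four reacting atoms C3, N2, H4 and C4 make a ring of four atoms at the transition state.

How did the forecaster get from there to a barrier? The forecaster reasoned that N2 would pull H4 off as a proton, and that C4 would attack C3 as its hydrogen departs. It thought that the polarity of the two reactants should suit this exchange. The forecaster judged the formyl bond to hydrogen to be strong and rather nonpolar, and it expected that breaking it in a cramped ring of four would cost a good deal. The forecaster assumed that the oxygen atoms on C4 would give only some help. The forecaster mistakenly pictured the hydroxyl-bearing group on nitrogen as remote from the reacting atoms, though it is bonded directly to one of them, N2. Where would the hydrogen sit? The forecaster expected H4 to lie roughly in the middle between C4 and N2, with both of its bonds stretched by a like amount. The transition state as a whole was expected to be central.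

What has to be known to test this? The geometry comes before anything else. The calculation gives C4-C3 at 2.56 Å and N2-H4 at 1.07 Å and C4-H4 at 1.90 Å at the transition state.

Distances alone do not tell how much bonding there is, and a second measure is needed; here charges are IAO charges and bond orders are Wiberg bond orders in the IAO basis, at B3LYP-D3(BJ)/def2-SVP on the data set's geometries. For the bonds to hydrogen the calculation finds N2-H4 with a bond order of 0.68 at the transition state and C4-H4 with a bond order of 0.14. For the carbon-carbon contact it finds C4-C3 with a bond order of 0.15. On how far each has come: N2-H4 stands at 75% of its change in bond order, and C4-H4 stands at 84% of its change in bond order. On the third bond: C4-C3 stands at 17% of its change in bond order. On the set of three: the three forming and breaking bonds have made 59% of their change in bond order on average. The calculation also gives a synchronicity of 0.64 at the transition state.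

How is the charge spread over the four ring atoms? The calculation puts a charge of 0.29 e on H4 at the transition state and a charge of -0.20 e on N2. On the two carbon atoms it puts a charge of 0.10 e on C4 and a charge of 0.24 e on C3.

How high, then, is the saddle point? A convention must be fixed before any such number means something: energies are given in electronic energy at B3LYP-D3/TZVP in the gas phase, unless something else is named, and a barrier is counted from the separate reactants, each as the data set optimised it on its own. The energies are the RGD1 data set's own, at B3LYP-D3/TZVP; the set assigned the saddle point to this reaction with a trained classifier and reports no path followed from it at a DFT level; bond orders and charges are ours, at B3LYP-D3(BJ)/def2-SVP on the data set's geometries. The calculation gives a barrier of 58.6 kcal/mol in electronic energy at B3LYP-D3/TZVP in the gas phase (above the separate reactants, each as the data set optimised it on its own). For the balance between the two sides it gives a reaction energy of -34.1 kcal/mol in electronic energy at B3LYP-D3/TZVP in the gas phase (between the molecules of the two sides, each as the data set optimised it on its own). For the way back it gives a reverse barrier of 92.7 kcal/mol in electronic energy at B3LYP-D3/TZVP in the gas phase (above the product as the data set optimised it on its own).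

Now the items, one by one. On the bond from nitrogen to hydrogen: the blind forecast of 1.35 Å for N2-H4 at the transition state was 0.28 Å too long. On the bond from carbon to hydrogen: the forecast of 1.38 Å for C4-H4 was 0.52 Å too short. On the position of the saddle point: the blind forecast that the transition state would be central holds: the saddle point is central. On the height: the blind forecast of 37.0 kcal/mol for the barrier in electronic energy at B3LYP-D3/TZVP in the gas phase (above the separate reactants, each as the data set optimised it on its own) was 21.6 kcal/mol too low.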